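`C=C(C)[C:2](C[CH2:3][OH:9])=[O:7]`

The bonds change within a ring of six atoms at the saddle point: H9, O9, C3, H3, C2 and O7. The reactant `C=C(C)[C:2](=[O:7])C[CH2:3][OH:9]` carries a hydroxyl group on C3 and a carbonyl group at C2, with one methylene carbon between them, and the product is `C=C(C)C(O)CC=O`.

What has to happen inside that ring? C3 hands H3 to C2: C3-H3 breaks and C2-H3 forms. O9 hands H9 to O7: O9-H9 breaks and O7-H9 forms. C3-O9 rises to a double bond and C2-O7 drops to a single bond. The alcohol end becomes an aldehyde and the ketone end becomes an alcohol, in the same step.

Where do the structures come from? The saddle point and the minima on both sides of it were optimised at B3LYP-D3(BJ)/def2-SVP in the gas phase; each other level is a single point on those structures. On the energies, one convention applies: unless something else is named, an energy here is an electronic energy at B3LYP-D3(BJ)/def2-SVP in the gas phase, and a barrier is counted from the minimum at the reactant end of the path.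

How much does the height of this saddle point depend on the level named with it? What does leaving out the dispersion correction do to the number, with the basis set kept?

For that change, going from B3LYP-D3(BJ)/def2-SVP to B3LYP/def2-SVP//B3LYP-D3(BJ)/def2-SVP, in electronic energy in the gas phase, moves the barrier, counted from the minimum at the reactant end of the path, by 0.6 kcal/mol, which counts as about the same.

And what comes of the step to the other level, where both parts of the name are different?

In the calculation, going from B3LYP-D3(BJ)/def2-SVP to ωB97M-V/def2-TZVP//B3LYP-D3(BJ)/def2-SVP, in electronic energy in the gas phase, raises the barrier, counted from the minimum at the reactant end of the path, by 2.8 kcal/mol.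

Which heights stand beside these shifts? The hydrogen exchange between the two ends of the chain has a barrier in electronic energy above the minimum at the reactant end of the path at B3LYP-D3(BJ)/def2-SVP in the gas phase that comes to 57.0 kcal/mol. The single points on the same structures yield a barrier in electronic energy above the minimum at the reactant end of the path at B3LYP/def2-SVP//B3LYP-D3(BJ)/def2-SVP in the gas phase that comes to 57.6 kcal/mol. Then comes a barrier in electronic energy above the minimum at the reactant end of the path at ωB97M-V/def2-TZVP//B3LYP-D3(BJ)/def2-SVP in the gas phase that comes to 59.8 kcal/mol.

What separates the two minima in energy? At the geometry's own level the computed result is a reaction energy in electronic energy between the minima at the two ends of the path at B3LYP-D3(BJ)/def2-SVP in the gas phase that comes to 7.3 kcal/mol. Next stands a reaction energy in electronic energy between the minima at the two ends of the path at B3LYP/def2-SVP//B3LYP-D3(BJ)/def2-SVP in the gas phase that comes to 7.7 kcal/mol. The remaining single points yield a reaction energy in electronic energy between the minima at the two ends of the path at ωB97M-V/def2-TZVP//B3LYP-D3(BJ)/def2-SVP in the gas phase that comes to 6.2 kcal/mol.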